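I start with what the drawing gives me. The diene is `O=S(=O)(c1ccccc1)[C:2]([CH:9]=[CH2:8])=[CH2:5]`. A phenylsulfonyl group sits on its inner carbon C2. C2 is double-bonded to the methylene end C5, and its other neighbour is C9, which is double-bonded to the methylene end C8. So one end of the diene, C5, sits right beside the carbon with the sulfonyl group, and the other end, C8, stands two bonds away from it. The partner is `N#C[C:1]#[CH:3]`. Its cyano group sits on C1. C3 is the terminal carbon and bears a hydrogen. C1 and C3 are joined by a triple bond.

Now the fork. Each end of the diene must meet one end of the alkyne, and there are two ways to do that. I write down the meta path: `O=S(=O)(c1ccccc1)[C:2]([CH:9]=[CH2:8])=[CH2:5].N#C[C:1]#[CH:3]>>N#C[C:1]1=[CH:3][CH2:8][CH:9]=[C:2](S(=O)(=O)c2ccccc2)[CH2:5]1`. Here C8-C3 forms and C5-C1 forms. Then the para path: `O=S(=O)(c1ccccc1)[C:2]([CH:9]=[CH2:8])=[CH2:5].N#C[C:1]#[CH:3]>>N#C[C:1]1=[CH:3][CH2:5][C:2](S(=O)(=O)c2ccccc2)=[CH:9][CH2:8]1`. Here C8-C1 forms and C5-C3 forms. Either way two bonds form and a ring of six atoms closes. Either way C9-C2 rises to a double bond, and C8-C9 and C2-C5 each drop to a single bond. In both products C1 and C3 are joined by a double bond. The two products differ in where the cyano group and the sulfonyl group stand on the ring.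

What would one expect from the structures alone? The forecaster reasoned that C3 would be the electrophilic end of the alkyne and would bond first. It thought that the meta path would bring the cyano group and the phenylsulfonyl group into close contact at the transition state. It argued that the para path would keep the two groups well apart. It reasoned, mistakenly, that pairing C5 with C3 would give the better charge match; in fact the sulfonyl group makes C5 the electrophilic end of the diene, so this pairs two electrophilic ends. The forecaster judged that the para path would have the lower barrier.

Unless the sentence names something else, read every energy as electronic energy at ωB97M-V/def2-TZVP on geometries from B3LYP-D3(BJ)/def2-SVP in the gas phase and every barrier as measured from the separated molecules. The blind forecast that the para path would have the lower barrier does not hold: the barrier in electronic energy above the separated molecules at ωB97M-V/def2-TZVP//B3LYP-D3(BJ)/def2-SVP in the gas phase on the meta path, 16.3 kcal/mol, and that on the para path, 16.3 kcal/mol, are about the same.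

I take each path to its saddle point, where the reacting atoms form a ring of six. First I fix my measures: the charges are IAO charges and the bond orders are of Wiberg's kind, in the IAO basis, at B3LYP-D3(BJ)/def2-SVP. How far have the new bonds come on the meta path? C8-C3 has made 33% of its change in bond order at the meta transition state, and C5-C1 has made 21% of its change in bond order. I turn to the para path. C8-C1 has made 19% of its change in bond order at the para transition state, and C5-C3 has made 37% of its change in bond order. At the para transition state, C5-C3 is further along than C8-C1. The transition state is early in both paths.

Now I commit on the two barriers. The barrier in electronic energy above the separated molecules at ωB97M-V/def2-TZVP//B3LYP-D3(BJ)/def2-SVP in the gas phase of the para path and that of the meta path lie 0.0 kcal/mol apart, which counts as about the same. The para path and the meta path lie too close to name a winner.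

What sets the two saddle points apart? I look at the diene ends. The two paths are about the same in the charge on C8 and the charge on C5, all at the transition state. Then I look at the alkyne carbons. They carry -0.14 e on C3 at the meta transition state and -0.08 e on C1. The second path shows -0.14 e on C3 at the para transition state and -0.07 e on C1.

Next I go to the products. The reaction energy in electronic energy between the separate, relaxed molecules of the two sides at ωB97M-V/def2-TZVP//B3LYP-D3(BJ)/def2-SVP in the gas phase on the meta path, -72.0 kcal/mol, and that on the para path, -72.1 kcal/mol, are about the same.

One check remains on the same two paths. The barrier in electronic energy above the separated molecules at B3LYP-D3(BJ)/def2-SVP in the gas phase on the meta path, 10.7 kcal/mol, and that on the para path, 10.3 kcal/mol, are about the same.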